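`CC[C:6](=[O:9])[C:3](C)(C)[B:4](OC)OC>>CC[C:6]([O:9][B:4](OC)OC)=[C:3](C)C`

`CO[B:4](OC)[C:3](C)(C)[C:6](CC#N)=[O:9]>>CO[B:4](OC)[O:9][C:6](CC#N)=[C:3](C)C`

As drawn, from left to right, either reaction is a 1,3-shift of boron from carbon to oxygen in an alpha-boryl ketone.

A single group is changed between the two structures: the ethyl member carries an ethyl group on C6, and the cyanomethyl member carries a cyanomethyl group there, a methylene carbon joined to C6 and bearing a cyano group. Each reactant is a ketone with C6 as its carbonyl carbon and O9 as its carbonyl oxygen. On its other side C6 is bonded to C3, a carbon that bears two methyl groups and B4. B4 is a three-coordinate boron with two methoxy groups, and it keeps them in both reactions. In both, the B4-O9 bond forms and the B4-C3 bond breaks. The C6-O9 double bond drops to a single bond, and C3-C6 rises to a double bond. The changed group stands directly on C6, one bond from the carbon that is the link between C3 and O9; C6 itself keeps the same three neighbours. Each product is a boron enolate, with O9 bridging C6 and B4 and with a carbon-carbon double bond between C6 and the dimethyl-substituted C3.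

A gap is called only where it is larger than 1.0 kcal/mol; either member's barrier starts from the reactant at its lowest located minimum; the numbers compared are electronic energies in the gas phase; the energies at both levels rest on the geometries optimised at B3LYP-D3(BJ)/def2-SVP. At B3LYP-D3(BJ)/def2-SVP the calculation gives 26.5 kcal/mol for the ethyl member and 29.1 kcal/mol for the cyanomethyl member: the two lie 2.6 kcal/mol apart, and the ethyl member has the lower barrier. At B3LYP-D3(BJ)/def2-TZVP one finds a barrier of 28.3 kcal/mol for the ethyl member and of 30.4 kcal/mol for the cyanomethyl member; the ethyl member's is the lower by 2.1 kcal/mol. Going from B3LYP-D3(BJ)/def2-SVP to B3LYP-D3(BJ)/def2-TZVP, the barrier of the ethyl member moves by +1.8 kcal/mol, that of the cyanomethyl member by +1.3 kcal/mol; taken as the cyanomethyl member's barrier less the ethyl member's, the gap is +2.6 kcal/mol at B3LYP-D3(BJ)/def2-SVP and +2.1 kcal/mol at B3LYP-D3(BJ)/def2-TZVP, a move of 0.5 kcal/mol. For the 30 pairs counted in this class, which 35 reactions make up, 1.6 kcal/mol is the median size of a barrier's move and 0.4 kcal/mol that of a gap's; eight of ten gaps move by 0.8 kcal/mol or less; of the 23 pairs whose gap is called at B3LYP-D3(BJ)/def2-SVP, the order at B3LYP-D3(BJ)/def2-TZVP is the same in 20, the reverse in none and too close to call in 3; this pair is among those counted. For a further pair of this class, the gap at B3LYP-D3(BJ)/def2-SVP stands for the gap at B3LYP-D3(BJ)/def2-TZVP, give or take 0.8 kcal/mol in eight cases of ten; a barrier by itself moves by 1.6 kcal/mol in the median, at least twice as far as a gap (0.4 kcal/mol); what is counted is what the change of level does to a pair's gap, not the error of either level. For this pair the gap's move is 0.5 kcal/mol: within the 0.8 kcal/mol that covers eight cases of ten; and the order stands: the lower barrier is the ethyl member's at B3LYP-D3(BJ)/def2-SVP and at B3LYP-D3(BJ)/def2-TZVP.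

How often such an estimate holds was counted on some computed cases of the class; for further cases it may hold less often.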